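Let us begin with what we can read off the board. In `C/[N:6]=[N+:8](\C)[N-:1]C(C)=O`, N1 carries an acetyl group and a formal negative charge, N8 in the middle carries a methyl group and a formal positive charge, and N6 at the other end carries a methyl group and a double bond to N8. In propene, `[CH2:2]=[CH:4]C`, C4 carries the methyl group and C2 is the methylene end. The new bonds are N6-C2 and N1-C4, N6-N8 drops to a single bond, and C2-C4 drops to a single bond. That closes the five-membered ring of `CC(=O)N1[C@H](C)CN(C)N1C`.

The forecaster reasoned that the acetyl group would draw the negative charge of N1 into the carbonyl and would leave that end less nucleophilic. It expected the mildly donating methyl group on C4 to add to the barrier too. The forecaster thought that the methylated, positive N8 would give a high-lying dipole that should hold the barrier back. For the overall energy, one would expect a strongly downhill step, with new sigma bonds to carbon replacing two pi bonds. The forecaster reasoned that the chain of three single-bonded nitrogens would be weak and that the acetyl conjugation would be partly lost, so the gain should be tempered.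

Before we write any energy on the board, the level is ωB97M-V/def2-TZVP//B3LYP-D3(BJ)/def2-SVP in the gas phase and the energies are given in electronic energy, unless something else is named; a barrier is counted from the separated molecules. For the exo saddle point the calculation gives a barrier of 13.2 kcal/mol in electronic energy above the separated molecules at ωB97M-V/def2-TZVP//B3LYP-D3(BJ)/def2-SVP in the gas phase. The blind forecast of 20.0 kcal/mol for the barrier in electronic energy above the separated molecules at ωB97M-V/def2-TZVP//B3LYP-D3(BJ)/def2-SVP in the gas phase was 6.8 kcal/mol too high. Between the two sides of the equation we have a reaction energy in electronic energy between the separate, relaxed molecules of the two sides at ωB97M-V/def2-TZVP//B3LYP-D3(BJ)/def2-SVP in the gas phase that comes to -52.2 kcal/mol. The blind forecast of -38.0 kcal/mol for the reaction energy in electronic energy between the separate, relaxed molecules of the two sides at ωB97M-V/def2-TZVP//B3LYP-D3(BJ)/def2-SVP in the gas phase was 14.2 kcal/mol too high.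

Now, where do we start the count? With a second starting point we get a barrier of 19.4 kcal/mol in electronic energy above the complex of the two partners at ωB97M-V/def2-TZVP//B3LYP-D3(BJ)/def2-SVP in the gas phase. Counted from the complex of the two partners the barrier in electronic energy at B3LYP-D3(BJ)/def2-SVP in the gas phase is 7.8 kcal/mol higher than counted from the separated molecules. The depth of the complex is no sharp number here: in a double-zeta basis close partners borrow each other's basis functions, and that lowers both the complex and the transition state by a few kcal/mol against the separated molecules.

Next we keep the geometries and change the method. Across our four methods, the barrier in electronic energy above the separated molecules in the gas phase, always with the saddle point and the minima on both sides as optimised at B3LYP-D3(BJ)/def2-SVP, comes to 6.5 kcal/mol at B3LYP-D3(BJ)/def2-SVP, 5.5 kcal/mol at PBE0-D3(BJ)/def2-SVP, 9.2 kcal/mol at ωB97X-D/def2-SVP and 13.2 kcal/mol at ωB97M-V/def2-TZVP. Set against B3LYP-D3(BJ)/def2-SVP, ωB97X-D/def2-SVP//B3LYP-D3(BJ)/def2-SVP raises the barrier, counted from the separated molecules, by 2.7 kcal/mol, both in electronic energy in the gas phase.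

Solvent goes on the board at the end. Going from the gas phase to a conductor-like polarizable continuum model of toluene at B3LYP-D3(BJ)/def2-SVP, in electronic energy, raises the barrier, counted from the separated molecules, by 2.0 kcal/mol. For the polar medium we have two models to compare. Going from the gas phase to a conductor-like polarizable continuum model of acetonitrile at B3LYP-D3(BJ)/def2-SVP, in electronic energy, raises the barrier, counted from the separated molecules, by 3.5 kcal/mol. With the second model, going from the gas phase to the SMD (solvation model based on density) continuum model of acetonitrile at B3LYP-D3(BJ)/def2-SVP, in electronic energy, raises the barrier, counted from the separated molecules, by 2.9 kcal/mol.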